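Which groups sit on the reacting atoms here? Look at the step as drawn: `c1ccc(-[c:8]2[n:1][n:5][n:2](-c3ccncc3)[n:7]2)cc1>>c1ccc([C:8]#[N+:7][N-:2]c2ccncc2)cc1.[N:1]#[N:5]`. As drawn, from left to right, this step is a loss of dinitrogen from a 2-substituted tetrazole to a nitrile imine. On the left you have a single molecule, and you can read its substituents off at once. C8 carries a phenyl ring. N2 carries a pyridine ring, bound through the ring carbon para to the pyridine nitrogen. And N1, N5 and N7? They carry no substituent; each has only its two ring neighbours.

How is the central ring built? It is a five-membered ring of one carbon and four nitrogens. In ring order, C8 is bonded to N1, N1 to N5, N5 to N2, N2 to N7, and N7 back to C8. You can see that the two substituted ring atoms, C8 and N2, share one neighbour, N7. The left-hand molecule is drawn with no formal charge.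

What do you find on the right? Two molecules. The small one is dinitrogen, made of N1 and N5. The other is an open chain of C8, N7 and N2, with the phenyl ring at the C8 end and the pyridine ring at the N2 end. That chain is drawn with a formal positive charge on N7 and a formal negative charge on N2.

Which bonds are gone? Two bonds break: C8-N1 and N2-N5. Which bonds are new? No bond forms between atoms that are unbonded on the left. C8-N7 and N1-N5 are drawn as triple bonds on the right, each between atoms that are bonded in the ring on the left.

The two levels differ in how the energy is computed, not in the structures: the geometries are those of B3LYP-D3(BJ)/def2-SVP; reaction energies are differences between the separate, relaxed molecules of the two sides; the comparison is of electronic energies in the gas phase. This step's reaction energy reads 14.5 kcal/mol at M06-2X/def2-TZVP and 19.8 kcal/mol at ωB97M-V/def2-TZVP: the reaction energy shifts by +5.3 kcal/mol. In this class, with 274 steps counted, the median shift is +3.6 kcal/mol, with eight of ten between +3.0 kcal/mol and +5.4 kcal/mol; among those counted, this step lies inside that span. Given a further step of the class, its reaction energy at M06-2X/def2-TZVP plus 3.6 kcal/mol stands for the one at ωB97M-V/def2-TZVP; 1.8 kcal/mol is the margin, as far as that span reaches from the median; such a margin covers the move from one level to the other and says nothing of the error left at the second. On this step: 14.5 kcal/mol plus 3.6 kcal/mol gives 18.1 kcal/mol; at ωB97M-V/def2-TZVP the calculation gives 19.8 kcal/mol, 1.7 kcal/mol away, inside the margin.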